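We have two structures on the board, and they differ in one group. The first is `CO[C:2](=[O:4])[CH-:7][N+:9]#[C:1]c1ccc(F)cc1`, the second `CO[C:2](=[O:4])[CH-:7][N+:9]#[C:1]c1ccc(C#N)cc1`: a fluorine at the para position of the aryl ring in one, a cyano group at that same position in the other. Everything else is identical, the ester group, C7, N9 and C1 included.

Let us draw the step with its labels, taking the 4-fluorophenyl member: `CO[C:2](=[O:4])[CH-:7][N+:9]#[C:1]c1ccc(F)cc1>>CO[c:2]1[o:4][c:1](-c2ccc(F)cc2)[n:9][cH:7]1`. The 4-cyanophenyl member is drawn the same way: `CO[C:2](=[O:4])[CH-:7][N+:9]#[C:1]c1ccc(C#N)cc1>>CO[c:2]1[o:4][c:1](-c2ccc(C#N)cc2)[n:9][cH:7]1`. O4 of the ester group bonds to C1, and C1-O4 forms. That is the one new bond as drawn. C2-O4 drops to a single bond, and C7-C2 gains double-bond character. C1-N9, drawn triple in the reactant, ends as a ring bond. The product `COc1cnc(-c2ccc(F)cc2)o1` holds a five-membered ring.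

Now, where does our change sit? The aryl ring sits on C1, an atom that gains a bond. The varied group sits on that ring at the para position, off the reacting atoms themselves.

What, then, does swapping fluorine for cyano do to the barrier? How long is C1-O4 at the transition state in each member, how far has it come, and where does the step end?

For the energies we agree on one convention: unless the sentence names something else, read every energy as electronic energy at ωB97M-V/def2-TZVP on geometries from B3LYP-D3(BJ)/def2-SVP in the gas phase and every barrier as measured from the reactant at its lowest located minimum. Now the barrier itself, from the calculation: going from the 4-fluorophenyl member to the 4-cyanophenyl member lowers the barrier in electronic energy above the reactant at its lowest located minimum at ωB97M-V/def2-TZVP//B3LYP-D3(BJ)/def2-SVP in the gas phase by 1.7 kcal/mol, from 7.2 kcal/mol to 5.5 kcal/mol.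

We turn to the transition states, one member beside the other, and we need a second convention here: bond orders are Wiberg bond orders in the IAO basis, at B3LYP-D3(BJ)/def2-SVP. Where does each saddle point stand on the path? In the calculation, the transition state is early in both members.

The bond to ask about is C1-O4, on the atom that carries the aryl ring. Side by side, the two members are about the same in the C1-O4 distance and the share of its change in bond order that C1-O4 has made, all at the transition state.

The two products are the next thing to compare, and the calculation sets them side by side: the reaction energy in electronic energy between the reactant and the product, each at its lowest located minimum at ωB97M-V/def2-TZVP//B3LYP-D3(BJ)/def2-SVP in the gas phase for the 4-cyanophenyl member, -32.5 kcal/mol, is lower than that for the 4-fluorophenyl member, -30.7 kcal/mol.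

Back to the barriers for one last comparison: the barrier in electronic energy above the reactant at its lowest located minimum at B3LYP-D3(BJ)/def2-SVP in the gas phase for the 4-fluorophenyl member, 7.1 kcal/mol, is higher than that for the 4-cyanophenyl member, 5.7 kcal/mol.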